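The reaction as drawn is `O=C[c:3]1nc[cH:8][n:2][n:1]1.CC(C)(C=O)[C:6]#[CH:7]>>CC(C)(C=O)[c:6]1[c:3](C=O)nc[cH:8][cH:7]1.[N:2]#[N:1]`. The six-membered ring on the left holds three nitrogen atoms: N1, N2 and a third without a label. C3 stands between N1 and that third nitrogen and carries a formyl group. C8 carries a hydrogen and is bonded to N2 and to an unlabelled ring carbon, itself bonded to the third nitrogen. In the other molecule C7 is a terminal alkyne carbon with its hydrogen, and C6 carries a quaternary carbon with two methyl groups and another formyl group.

Which bonds must change? C3-C6 forms and C8-C7 forms, so the two alkyne carbons enter the ring across C3 and C8. C3-N1 breaks and N2-C8 breaks, and N1 and N2 leave as dinitrogen. The ring that remains is a pyridine, with the formyl group on C3 and the quaternary carbon on the neighbouring C6. As drawn, from left to right, this step is a Diels-Alder reaction of a triazine or pyridazine with an alkyne in which dinitrogen leaves in the same kinetic step. From the saddle point the path followed at this level leads down to the aromatic ring and dinitrogen and passes the bicyclic adduct's geometry without stopping at a minimum.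

How high does the saddle point of this path stand, and how far does that height differ from level to level? The saddle point and the minima on both sides were optimised at B3LYP-D3(BJ)/def2-SVP, and every other level is a single point on those geometries. The level is B3LYP-D3(BJ)/def2-SVP in the gas phase, the energies are given in electronic energy and a barrier is counted from the separated molecules, unless something else is named.

What does each of the other levels do to the barrier? They form a chain: two functionals on one basis set, then the second of these on another basis set, then two further functionals on that basis set. In electronic energy in the gas phase, the change from B3LYP-D3(BJ)/def2-SVP to B3LYP/6-31G(d)//B3LYP-D3(BJ)/def2-SVP raises the barrier, counted from the separated molecules, by 9.8 kcal/mol (this shift includes the effect of dropping the dispersion correction). Next, in electronic energy in the gas phase, the change from B3LYP-D3(BJ)/def2-SVP to M06-2X/6-31G(d)//B3LYP-D3(BJ)/def2-SVP raises the barrier, counted from the separated molecules, by 1.5 kcal/mol. For the third link, in electronic energy in the gas phase, the change from B3LYP-D3(BJ)/def2-SVP to M06-2X/def2-TZVP//B3LYP-D3(BJ)/def2-SVP raises the barrier, counted from the separated molecules, by 5.9 kcal/mol. For the fourth, in electronic energy in the gas phase, the change from B3LYP-D3(BJ)/def2-SVP to PBE0-D3(BJ)/def2-TZVP//B3LYP-D3(BJ)/def2-SVP raises the barrier, counted from the separated molecules, by 1.1 kcal/mol. For the last, in electronic energy in the gas phase, the change from B3LYP-D3(BJ)/def2-SVP to ωB97M-V/def2-TZVP//B3LYP-D3(BJ)/def2-SVP raises the barrier, counted from the separated molecules, by 5.8 kcal/mol.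

Which heights stand behind these shifts? The barrier in electronic energy above the separated molecules in the gas phase, always with the saddle point and the minima on both sides as optimised at B3LYP-D3(BJ)/def2-SVP, comes to 18.3 kcal/mol at B3LYP-D3(BJ)/def2-SVP, 28.1 kcal/mol at B3LYP/6-31G(d), 19.8 kcal/mol at M06-2X/6-31G(d), 24.2 kcal/mol at M06-2X/def2-TZVP, 19.4 kcal/mol at PBE0-D3(BJ)/def2-TZVP and 24.1 kcal/mol at ωB97M-V/def2-TZVP.

What separates the two ends of the step, the starting molecules on one side and the pyridine with dinitrogen on the other? The step as drawn comes out with a -102.6 kcal/mol reaction energy between the separate, relaxed molecules of the two sides, in electronic energy at B3LYP-D3(BJ)/def2-SVP in the gas phase. Next in the chain stands a -96.2 kcal/mol reaction energy between the separate, relaxed molecules of the two sides, in electronic energy at B3LYP/6-31G(d)//B3LYP-D3(BJ)/def2-SVP in the gas phase, and then a -104.0 kcal/mol reaction energy between the separate, relaxed molecules of the two sides, in electronic energy at M06-2X/6-31G(d)//B3LYP-D3(BJ)/def2-SVP in the gas phase. Then come a -101.9 kcal/mol reaction energy between the separate, relaxed molecules of the two sides, in electronic energy at M06-2X/def2-TZVP//B3LYP-D3(BJ)/def2-SVP in the gas phase and a -101.1 kcal/mol reaction energy between the separate, relaxed molecules of the two sides, in electronic energy at PBE0-D3(BJ)/def2-TZVP//B3LYP-D3(BJ)/def2-SVP in the gas phase. The chain closes with a -103.1 kcal/mol reaction energy between the separate, relaxed molecules of the two sides, in electronic energy at ωB97M-V/def2-TZVP//B3LYP-D3(BJ)/def2-SVP in the gas phase.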